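Notes to self on the ring closure of `O=C/[CH:2]=[CH:3]/COC/[CH:9]=[CH:1]/[CH:7]=[CH2:4]` to `O=C[C@@H:2]1[CH2:4][CH:7]=[CH:1][C@@H:9]2COC[C@H:3]21`.

Start with what sits where. C2 carries the aldehyde group and is double-bonded to C3. C3 is attached to a methylene group, then an ether oxygen, then another methylene group, and that one is attached to C9. C9, C1, C7 and C4 make up the butadiene unit, with C4 as the free methylene end. The chain between C3 and C9 has three atoms.

Bond bookkeeping from the drawings: C4-C2 forms and C9-C3 forms. C4-C7 drops to a single bond, C1-C9 drops to a single bond, and C2-C3 drops to a single bond. C7-C1 rises to a double bond. The product has a six-membered carbocycle fused to a five-membered ring that contains the oxygen. The path studied here has the shape label trans, and at its saddle point the aldehyde group is s-trans to the reacting C2-C3 double bond.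

What would one say from the structures alone? The forecaster reasoned that the aldehyde group pulls electron density away from C3, so the diene end attacking it should move first. The forecaster argued that this end, C9, is also tied to C3 through the short chain, so the pair should sit close. On both counts it expected C9-C3 to change before C4-C2. The forecaster pictured a single passage over one saddle point, and no intermediate was expected. For the height, the forecaster thought that the aldehyde-bearing alkene and the chain should keep the cost down, while the trans fusion and the s-trans aldehyde should add something back. The saddle point should lie about midway along the path, in the forecaster's view.

Now the calculation. Conventions to remember: energies are given in electronic energy at B3LYP-D3(BJ)/def2-SVP in the gas phase, unless something else is named, and a barrier is counted from the minimum at the reactant end of the path. Also, the charges are IAO charges and the bond orders are of Wiberg's kind, in the IAO basis.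

Where do the two carbon pairs stand at the start of the stretch? In the calculation, at 1% of the stretch of the path in which the bonds change the electronic energy at B3LYP-D3(BJ)/def2-SVP in the gas phase is 6.6 kcal/mol above the minimum at the reactant end of the path, with C4-C2 at 2.86 Å (bond order 0.04), C9-C3 at 2.53 Å (0.08).

Next thing to look at is the top of the profile. The climb comes out as a barrier of 15.1 kcal/mol in electronic energy above the minimum at the reactant end of the path at B3LYP-D3(BJ)/def2-SVP in the gas phase. A single-point energy on the same geometries gives a barrier of 18.9 kcal/mol in electronic energy above the minimum at the reactant end of the path at ωB97M-V/def2-TZVP//B3LYP-D3(BJ)/def2-SVP in the gas phase. On the height, the blind forecast of 22.0 kcal/mol for the barrier in electronic energy above the minimum at the reactant end of the path at B3LYP-D3(BJ)/def2-SVP in the gas phase was 6.9 kcal/mol too high.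

Where along the stretch is that top? Computed, the transition state comes at 43% of the stretch of the path in which the bonds change. The blind forecast that the transition state would be central does not hold: judged by how far the bond changes have come, the transition state is early.

Then the two new bonds one by one. For the bond at the free end of the butadiene unit, C4-C2 reaches half of its change at 58% of the stretch of the path in which the bonds change. For the bond that closes the oxygen-containing ring, C9-C3 reaches half of its change at 47% of that stretch. Turning to the sequence: the blind forecast that C9-C3 would change before C4-C2 along the path has the numbers leaning its way: they put C9-C3 ahead, though not by enough on every measure for a firm call.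

As for the number of stages, the forecast that the path would run in one stage holds: the path has a single stage.

Finally the product end, where the thing to check is the two new ring bonds and the energy: at 96% of the stretch of the path in which the bonds change the electronic energy at B3LYP-D3(BJ)/def2-SVP in the gas phase is 19.0 kcal/mol below the minimum at the reactant end of the path, with C4-C2 at 1.74 Å (bond order 0.89), C9-C3 at 1.57 Å (0.94).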